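What is the barrier of this step, and how does the quoted number change with the kind of energy? In `FC(F)(F)[C:5]([CH:8]=[CH2:4])=[CH2:2]` the trifluoromethyl group sits on C5, which also carries the methylene end C2 and is joined through C8 to the methylene end C4. In `O=C/[CH:6]=[CH:1]/C(F)(F)F` the formyl group sits on C6 and a trifluoromethyl group on C1, the two ends of one double bond. The drawn reaction is `FC(F)(F)[C:5]([CH:8]=[CH2:4])=[CH2:2].O=C/[CH:6]=[CH:1]/C(F)(F)F>>O=C[C@H:6]1[CH2:2][C:5](C(F)(F)F)=[CH:8][CH2:4][C@@H:1]1C(F)(F)F`. Two bonds form, C4-C1 and C2-C6, and the product carries a ring of six carbons. C8-C5 rises to a double bond, while C4-C8, C5-C2 and C1-C6 each drop to a single bond. The step drawn here, read from left to right, is a Diels-Alder reaction. The transition state in question is exo, and its reacting atoms form a ring of six.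

Three questions are open. How high does the saddle point stand above the two separated molecules? What happens to that figure as each further term enters? What does the choice of standard state do to it?

What follows is electronic energy at ωB97M-V/def2-TZVP on geometries from B3LYP-D3(BJ)/def2-SVP in the gas phase wherever nothing else is named, with each barrier counted from the separated molecules. On this footing the step has a barrier of 13.6 kcal/mol in electronic energy above the separated molecules at ωB97M-V/def2-TZVP//B3LYP-D3(BJ)/def2-SVP in the gas phase. Zero-point energy comes next, and with it the step shows a barrier of 15.2 kcal/mol in electronic energy with zero-point energy above the separated molecules at ωB97M-V/def2-TZVP//B3LYP-D3(BJ)/def2-SVP in the gas phase. Enthalpy is the following term, and the step then has a barrier of 14.5 kcal/mol in enthalpy above the separated molecules at ωB97M-V/def2-TZVP//B3LYP-D3(BJ)/def2-SVP in the gas phase. Going from electronic energy to enthalpy at B3LYP-D3(BJ)/def2-SVP in the gas phase moves the barrier, counted from the separated molecules, by 0.9 kcal/mol, which counts as about the same. For the harmonic free energy at the pressure standard state, the calculation returns a barrier of 28.8 kcal/mol in free energy (harmonic, 1 atm) above the separated molecules at ωB97M-V/def2-TZVP//B3LYP-D3(BJ)/def2-SVP in the gas phase. Going from electronic energy to free energy (harmonic, 1 atm) at B3LYP-D3(BJ)/def2-SVP in the gas phase raises the barrier, counted from the separated molecules, by 15.2 kcal/mol. Handling the low modes after Grimme gives the saddle point a barrier of 29.8 kcal/mol in free energy (low modes after Grimme, 1 atm) above the separated molecules at ωB97M-V/def2-TZVP//B3LYP-D3(BJ)/def2-SVP in the gas phase.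

The standard state of a free energy for dissolved species refers every molecule to a fixed reference concentration, whereas a gas is referred to a fixed pressure. Moving to that standard state, the harmonic treatment arrives at a barrier of 26.9 kcal/mol in free energy (harmonic, 1 M) above the separated molecules at ωB97M-V/def2-TZVP//B3LYP-D3(BJ)/def2-SVP in the gas phase. With the low modes after Grimme and the same standard state, the step stands at a barrier of 28.0 kcal/mol in free energy (low modes after Grimme, 1 M) above the separated molecules at ωB97M-V/def2-TZVP//B3LYP-D3(BJ)/def2-SVP in the gas phase.

Where does the step lead? The step has a reaction energy in electronic energy between the minima at the two ends of the path at B3LYP-D3(BJ)/def2-SVP in the gas phase that comes to -42.2 kcal/mol. It also has a reaction energy in electronic energy between the minima at the two ends of the path at ωB97M-V/def2-TZVP//B3LYP-D3(BJ)/def2-SVP in the gas phase that comes to -45.4 kcal/mol.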